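`C[c:10]1[n:3][n:9][cH:6][n:1][n:2]1.C[CH:7]=[CH2:11]>>C[C@:10]12[N:3]=[N:9][C@H:6]([N:1]=[N:2]1)[CH2:11][C@@H:7]2C`

`C[c:10]1[n:3][n:9][cH:6][n:1][n:2]1.FC(F)(F)C(F)(F)[CH:7]=[CH2:11]>>C[C@@:10]12[N:3]=[N:9][C@@H:6]([N:1]=[N:2]1)[CH2:11][C@H:7]2C(F)(F)C(F)(F)F`

The two reactions drawn here belong to one class: read from left to right, each is a Diels-Alder reaction of an azine with an alkene or allene.

What stays the same in both reactions is the azine: a six-membered ring of four nitrogens and two carbons, with a methyl group on one carbon and a hydrogen on the other. The ring atoms in order are C10, N3, N9, C6, N1 and N2, and N2 closes back onto C10. C10 carries the ring methyl and C6 carries the hydrogen, and these two carbons stand opposite each other. The partner is a terminal alkene with a methylene end, C11, and a second alkene carbon, C7, which carries one hydrogen and the varied group.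

In the methyl member and the pentafluoroethyl member alike, two bonds form: C10-C7 and C6-C11. C10-C7 links the carbon with the ring methyl to the carbon with the varied group, and C6-C11 links the carbon with the ring hydrogen to the methylene end. No bond is lost altogether. C7-C11 drops to a single bond. C10-N3, C10-N2, N9-C6 and N1-C6 are all drawn as single bonds in the product, and N3-N9 and N2-N1 rise to double bonds.

The one change is the group on C7: a methyl group in the methyl member, a pentafluoroethyl group in the pentafluoroethyl member. C7 gains a new bond, so this group sits directly on a reacting carbon.

Each product is a bicycle with C10 and C6 as bridgeheads, joined by three two-atom bridges: N3-N9, N2-N1 and C7-C11.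

Electronic energy and the level B3LYP-D3(BJ)/def2-SVP hold for every barrier here; a gap is called only where it is larger than 1.0 kcal/mol; the energies in both media rest on the geometries optimised in the gas phase; for either member a barrier is the height above the separated molecules. In the gas phase one finds a barrier of 9.7 kcal/mol for the methyl member and of 11.8 kcal/mol for the pentafluoroethyl member; the gap is 2.1 kcal/mol, and the lower barrier is the methyl member's. In a conductor-like polarizable continuum model of toluene the calculation gives 9.2 kcal/mol for the methyl member and 11.8 kcal/mol for the pentafluoroethyl member; the gap is 2.6 kcal/mol, and the lower barrier is the methyl member's. From the gas phase to the conductor-like model of toluene the methyl member's barrier moves by -0.5 kcal/mol and the pentafluoroethyl member's by 0.0 kcal/mol; with its sign, as the pentafluoroethyl member's barrier less the methyl member's, the gap reads +2.1 kcal/mol and then +2.6 kcal/mol: a move of 0.5 kcal/mol. For the 406 pairs counted in this class, which 314 reactions make up, a gap moves by 0.3 kcal/mol in the median where a barrier moves by 0.5 kcal/mol (sizes alone), and by 0.7 kcal/mol or less in eight pairs of ten; counted over the 254 pairs whose gap is called in the gas phase: the same order in the conductor-like model of toluene in 222, the other order in none, too close to call in 32; this pair is one of those counted. Turning to a further pair of the class, the gap in the conductor-like model of toluene is estimated as the gap in the gas phase, plus or minus 0.7 kcal/mol in eight cases of ten; a single barrier moves further, though by less than twice as much: 0.5 kcal/mol in the median against 0.3 kcal/mol; the 0.7 kcal/mol comes from the spread of the gaps' moves and holds nothing of the error of the continuum model. For this pair the gap's move is 0.5 kcal/mol: within the 0.7 kcal/mol of eight in ten; and the order stands: the lower barrier is the methyl member's in the gas phase and in the conductor-like model of toluene.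

How often such an estimate holds was counted on some computed cases of the class; for further cases it may hold less often.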